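Two bonds have to be made in `C[C:8]1=[N+:4]([O-:1])CCC1.FC(F)(F)[N:2]=[CH2:5]>>C[C@@:8]12CCC[N:4]1[O:1][N:2](C(F)(F)F)[CH2:5]2`: C8-C5 and O1-N2. No bond breaks outright. C8-N4 drops to a single bond, and C5-N2 drops to a single bond as well. The new ring runs through C8, N4, O1, N2 and C5, and it shares C8-N4 with the ring already present in the nitrone. The methyl group stays on C8 and the trifluoromethyl group stays on N2. The step drawn here, read from left to right, is a 1,3-dipolar cycloaddition of a nitrone to an imine. This way round is computed here as a rival to the other one; whether partners of these two kinds take it in an experiment is not said here.

The saddle point between the two ends of this step has the exo shape. How high does it stand, from which starting point is that height taken, and does the figure stay put when the method changes?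

A height needs a convention. What follows is electronic energy at ωB97M-V/def2-TZVP on geometries from B3LYP-D3(BJ)/def2-SVP in the gas phase wherever nothing else is named, with each barrier counted from the separated molecules. On that footing the calculation gives the step a barrier of 17.3 kcal/mol in electronic energy above the separated molecules at ωB97M-V/def2-TZVP//B3LYP-D3(BJ)/def2-SVP in the gas phase.

Where else can the count begin? The two molecules also form a complex at the reactant end of the path, and that minimum is a starting point of its own. Measured from it, the step shows a barrier of 28.8 kcal/mol in electronic energy above the complex of the two partners at ωB97M-V/def2-TZVP//B3LYP-D3(BJ)/def2-SVP in the gas phase.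

How far apart do the two starting points lie with the method that built the geometries? Counted from the complex of the two partners the barrier in electronic energy at B3LYP-D3(BJ)/def2-SVP in the gas phase is 15.0 kcal/mol higher than counted from the separated molecules. One caution: in a basis of this size each partner borrows the other's basis functions once the two are close, which lowers the complex and the transition state by a few kcal/mol against the separated molecules (basis-set superposition).

What happens when the structures stay and the method varies? The count now returns to the separated molecules. Keeping the structures of the saddle point and of the minima on both sides as B3LYP-D3(BJ)/def2-SVP gave them, the barrier in electronic energy above the separated molecules in the gas phase is 10.7 kcal/mol at B3LYP-D3(BJ)/def2-SVP, 17.7 kcal/mol at B3LYP-D3(BJ)/def2-TZVP, 13.3 kcal/mol at M06-2X/6-31G(d), 18.6 kcal/mol at ωB97X-D/def2-TZVP and 17.3 kcal/mol at ωB97M-V/def2-TZVP. Each method can also be set against the one that built the geometries. Taking the first of them, in electronic energy in the gas phase, the change from B3LYP-D3(BJ)/def2-SVP to B3LYP-D3(BJ)/def2-TZVP//B3LYP-D3(BJ)/def2-SVP raises the barrier, counted from the separated molecules, by 7.0 kcal/mol. For the next one, in electronic energy in the gas phase, the change from B3LYP-D3(BJ)/def2-SVP to M06-2X/6-31G(d)//B3LYP-D3(BJ)/def2-SVP raises the barrier, counted from the separated molecules, by 2.6 kcal/mol. For the third, in electronic energy in the gas phase, the change from B3LYP-D3(BJ)/def2-SVP to ωB97X-D/def2-TZVP//B3LYP-D3(BJ)/def2-SVP raises the barrier, counted from the separated molecules, by 7.9 kcal/mol.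

Does a surrounding medium move the barrier? Three continuum treatments speak to this. In the first, going from the gas phase to a conductor-like polarizable continuum model of acetonitrile at B3LYP-D3(BJ)/def2-SVP, in electronic energy, moves the barrier, counted from the separated molecules, by 0.8 kcal/mol, which counts as about the same. In the second, going from the gas phase to a conductor-like polarizable continuum model of toluene at B3LYP-D3(BJ)/def2-SVP, in electronic energy, moves the barrier, counted from the separated molecules, by 0.5 kcal/mol, which counts as about the same. In the third, going from the gas phase to the SMD (solvation model based on density) continuum model of toluene at B3LYP-D3(BJ)/def2-SVP, in electronic energy, moves the barrier, counted from the separated molecules, by 0.1 kcal/mol, which counts as about the same.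

Where does the step lead? It ends at the bicyclic product `C[C@@]12CCCN1ON(C(F)(F)F)C2`. The step has a reaction energy in electronic energy between the minima at the two ends of the path at ωB97M-V/def2-TZVP//B3LYP-D3(BJ)/def2-SVP in the gas phase that comes to 14.8 kcal/mol. The path also shows a reaction energy in electronic energy between the minima at the two ends of the path at B3LYP-D3(BJ)/def2-SVP in the gas phase that comes to 21.3 kcal/mol.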